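`COC(=O)C[C:2]1([C:5](C)=O)[CH:1]=[CH:6][CH:9]=[CH:8]1>>COC(=O)C[C:2]1=[CH:8][CH:9]=[CH:6][C@@H:1]1[C:5](C)=O`

`C[C:5](=O)[C:2]1(C2CCCC2)[CH:1]=[CH:6][CH:9]=[CH:8]1>>C[C:5](=O)[C@@H:1]1[C:2](C2CCCC2)=[CH:8][CH:9]=[CH:6]1`

The pair shown is made of two reactions of a single class: from left to right as drawn, a [1,5]-sigmatropic shift of an acyl group around a cyclopentadiene ring each time.

The single change between the two structures is the group on C2: the (methoxycarbonyl)methyl member carries a (methoxycarbonyl)methyl group there, the cyclopentyl member a cyclopentyl group. On the left-hand side of each reaction stands a cyclopentadiene ring whose C2 is the one saturated ring carbon, bearing that group and an acetyl group, which is bonded through its carbonyl carbon C5. On the right-hand side stands a cyclopentadiene ring again, now with the acetyl group on C1, which is the saturated ring carbon there, and with C2 doubly bonded in the ring. In both reactions C5-C1 forms and C5-C2 breaks. C2-C8 rises to a double bond, and C6-C9 rises to a double bond. C1-C6 drops to a single bond, and C9-C8 drops to a single bond. The changed group sits on C2 on both sides: on an atom whose bonds change, next to C1 and C8. In the (methoxycarbonyl)methyl member a methylene carbon stands on C2, with the ester group one atom further off; in the cyclopentyl member a carbon of the saturated five-membered ring stands on C2.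

Only the level changes; the reaction energies stay electronic and in the gas phase; lower means further towards the negative; at 1.0 kcal/mol or less apart, two reaction energies are too close to call; right-hand side less left-hand side, taken between the reactant and the product, each at its lowest located minimum: that is either member's reaction energy; structures are not part of the comparison: reactants and products are those optimised at B3LYP-D3(BJ)/def2-SVP for both levels.

At B3LYP/def2-SVP the (methoxycarbonyl)methyl member shows a reaction energy of -1.6 kcal/mol, the cyclopentyl member one of -4.8 kcal/mol: the cyclopentyl member is lower in reaction energy by 3.2 kcal/mol.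

The (methoxycarbonyl)methyl member has a reaction energy of -1.3 kcal/mol at B3LYP-D3(BJ)/def2-SVP, the cyclopentyl member one of -2.8 kcal/mol, so that the cyclopentyl member lies 1.5 kcal/mol lower.

The difference, the cyclopentyl member's reaction energy less the (methoxycarbonyl)methyl member's, is what a formal exchange would cost or give: the cyclopentyl member's reaction forwards together with the (methoxycarbonyl)methyl member's backwards.

On going from B3LYP/def2-SVP to B3LYP-D3(BJ)/def2-SVP the reaction energy of the (methoxycarbonyl)methyl member shifts by +0.3 kcal/mol, the one of the cyclopentyl member by +2.0 kcal/mol: the difference goes from -3.2 kcal/mol to -1.5 kcal/mol, a change of 1.7 kcal/mol.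

In this class, where 155 pairs of 129 reactions are counted, a reaction energy shifts by 0.9 kcal/mol in the median, a difference by 0.3 kcal/mol (sizes only); eight in ten differences change by 0.8 kcal/mol at most; for the 77 pairs that can be ranked at B3LYP/def2-SVP, the ranking at B3LYP-D3(BJ)/def2-SVP is the same in 66, reversed in none and too close to call in 11; that count includes this pair.

Given a further pair from this class, no correction is applied: the difference at B3LYP/def2-SVP is taken over at B3LYP-D3(BJ)/def2-SVP, and eight times out of ten that misses by 0.8 kcal/mol or less; the ranking is kept in 66 of 77 ranked pairs; the 0.3 kcal/mol of a difference compares with 0.9 kcal/mol for a reaction energy on its own: at least double; agreement between the two settings is counted; the accuracy of either level is a separate matter.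

Held against that rule, this pair's difference changes by 1.7 kcal/mol, outside the rule's 0.8 kcal/mol; and the cyclopentyl member keeps the lower reaction energy from B3LYP/def2-SVP to B3LYP-D3(BJ)/def2-SVP.

How often such an estimate holds was counted on some computed cases of the class; for further cases it may hold less often.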